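Which bonds have to be made and broken in the step `c1coc([C:8]([CH:2]=[CH2:4])=[O:5])c1.C1C[CH:1]=[CH:7]O1>>c1coc([C:8]2=[CH:2][CH2:4][C@@H:7]3OCC[C@@H:1]3[O:5]2)c1`, and what does each molecule become?

As drawn, from left to right, this step is a hetero-Diels-Alder reaction of a heterodiene with an alkene.

Two bonds form, C4-C7 and O5-C1. In the same step C4-C2 drops to a single bond, C8-O5 drops to a single bond and C7-C1 drops to a single bond, while C2-C8 rises to a double bond. Two molecules stand on the left. One is `[CH2:4]=[CH:2][C:8](=[O:5])c1ccco1`, a vinyl ketone: its carbonyl carbon C8, double-bonded to O5, carries a furan ring, attached through the ring carbon next to the furan oxygen, and its vinyl group consists of C2, with one hydrogen, and C4, a methylene end with two hydrogens. The other is `[CH:1]1=[CH:7]OCC1`, a dihydrofuran, a five-membered ring with its double bond between C1 and C7; C7 carries the ring oxygen and C1 a ring methylene group, and each of the two has one hydrogen. One molecule stands on the right, `[CH:2]1=[C:8](c2ccco2)[O:5][C@H:1]2CCO[C@H:7]2[CH2:4]1`. Its new six-membered ring consists of O5, C8, C2, C4, C7 and C1, and it is fused along C7-C1 to the five-membered ring of the former dihydrofuran. C7 and C1 are drawn there as stereocentres.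

Everything here is at B3LYP-D3(BJ)/def2-SVP in the gas phase, the geometries and harmonic frequencies too; the class is one in which two molecules become one; for both reaction energies the reactant side's energy is taken off the product side's: a difference between the separate, relaxed molecules of the two sides.

In electronic energy the reaction energy is -29.7 kcal/mol, with zero-point energy -25.1 kcal/mol: this step's correction comes to +4.6 kcal/mol.

Every vibration keeps some energy even at absolute zero, its zero-point energy; one molecule made from two has more vibrations than the two had together.

Over 22,029 computed steps of every class in which two molecules become one (up to 28 non-hydrogen atoms), the corrections have their median at +4.5 kcal/mol; +3.4 kcal/mol to +5.6 kcal/mol holds four in five; for a similar step of a class not counted here: add 4.5 kcal/mol to its electronic reaction energy; margin 1.1 kcal/mol. That count is mostly of cycloadditions, though, and a whole class of any kind can lie outside its margin.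

+5.3 kcal/mol is the median correction of 174 counted steps of this one class; four in five of them lie from +4.9 kcal/mol to +6.0 kcal/mol; the step told here stands under that range.

On a further step of the class the estimate of the reaction energy with zero-point energy is its electronic reaction energy plus 5.3 kcal/mol, give or take 0.7 kcal/mol (how far that range reaches from its median); such a margin covers the correction alone and says nothing of how accurate either reaction energy is.

This step by the coarser rule: -25.2 kcal/mol, against -25.1 kcal/mol from the calculation, a gap of 0.1 kcal/mol, inside that rule's margin of 1.1 kcal/mol.

By the class's rule the estimate is -29.7 kcal/mol plus 5.3 kcal/mol, or -24.4 kcal/mol: a gap of 0.7 kcal/mol to the computed -25.1 kcal/mol, inside that rule's margin of 0.7 kcal/mol; of the two the rule by the count of molecules lands nearer; a step beyond the end of the class's range that lies nearer the median can still lie inside the class's margin, which is that range's longer side.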